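Start with what is drawn. In `N#[C:6][NH:7][C:3](N)=[O:4]` the nitrogen N7 carries one hydrogen and sits between two carbons: C6, the carbon of a cyano group, and C3, the carbonyl carbon. C3 also bears an amino group and the carbonyl oxygen O4. In the product `[H]/[N:7]=[C:3](\N)[O:4][C:6]#N` the cyano group has changed its seat: C6 now hangs on O4, and N7 keeps its hydrogen.

That tells which bonds have to change. N7-C6 breaks. C6-O4 forms. N7-C3 rises to a double bond, and C3-O4 drops to a single bond. The amino group on C3 and the triple bond of the cyano group are drawn the same on both sides. The whole thing is a shift of the cyano carbon from nitrogen to oxygen across C3, within one molecule.

At the saddle point the reacting atoms C6, N7, C3 and O4 form a ring of four atoms. The saddle point and the minima on both sides of it were optimised at B3LYP-D3(BJ)/def2-SVP in the gas phase; the other levels are single points on those geometries.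

Two questions are open for anyone who reads a barrier in a paper. How high is the climb for this shift of the cyano group? And by how much does the number differ when the level is changed?

The convention comes before any energy: the level is B3LYP-D3(BJ)/def2-SVP in the gas phase and the energies are given in electronic energy, unless something else is named; a barrier is counted from the minimum at the reactant end of the path.

The shifts come next, beginning with the level that differs in name from the geometry's own by the dispersion term alone. Set against B3LYP-D3(BJ)/def2-SVP, B3LYP/def2-SVP//B3LYP-D3(BJ)/def2-SVP moves the barrier, counted from the minimum at the reactant end of the path, by 0.3 kcal/mol, which counts as about the same, both in electronic energy in the gas phase. Next is the level with the other functional and the other basis set. Set against B3LYP-D3(BJ)/def2-SVP, M06-2X/def2-TZVP//B3LYP-D3(BJ)/def2-SVP moves the barrier, counted from the minimum at the reactant end of the path, by 0.4 kcal/mol, which counts as about the same, both in electronic energy in the gas phase.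

Now the heights themselves, in the same order of levels. For the move of C6 from N7 to O4, the barrier in electronic energy above the minimum at the reactant end of the path in the gas phase, always with the saddle point and the minima on both sides as optimised at B3LYP-D3(BJ)/def2-SVP, comes to 58.8 kcal/mol at B3LYP-D3(BJ)/def2-SVP, 58.5 kcal/mol at B3LYP/def2-SVP and 58.4 kcal/mol at M06-2X/def2-TZVP.

What of the energy between the two ends of the path? At the geometry's own level the calculation finds a reaction energy in electronic energy between the minima at the two ends of the path at B3LYP-D3(BJ)/def2-SVP in the gas phase that comes to 28.2 kcal/mol. The second level has a reaction energy in electronic energy between the minima at the two ends of the path at B3LYP/def2-SVP//B3LYP-D3(BJ)/def2-SVP in the gas phase that comes to 28.1 kcal/mol. The third level yields a reaction energy in electronic energy between the minima at the two ends of the path at M06-2X/def2-TZVP//B3LYP-D3(BJ)/def2-SVP in the gas phase that comes to 25.6 kcal/mol.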